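Start with what sits around the reacting atoms in `C1COC([CH2:4][OH:3])O1.C1CC1[CH:6]=[O:8]>>C1COC([CH:4]=[O:3])O1.C1CC1[CH2:6][OH:8]`. C4 bears the hydroxyl oxygen O3 and the hydrogen H4, and its neighbour is a carbon of a five-membered dioxolane ring, with two ring oxygens on that carbon. C6 is an aldehyde carbon, double-bonded to O8 and attached to a three-membered cyclopropyl ring. What has to change? H4-C4 breaks and H4-C6 forms, O3-H3 breaks and H3-O8 forms, C4-O3 gains double-bond character and C6-O8 drops to a single bond. As drawn, from left to right, this step is an uncatalysed transfer of two hydrogens from an alcohol to a carbonyl group.

What would you expect from the structures alone? The forecaster reasoned that the carbonyl would get no help from a metal or acid. It argued that the two carbons would be forced quite far apart. It expected H4 to carry a partial negative charge that neither carbon could stabilize well. The forecaster thought the dioxolane oxygens would help a little. It mistakenly thought the cyclopropyl ring would make C6 accept the hydrogen somewhat more readily, when in fact that ring is an electron donor that makes C6 less electrophilic. The forecaster still expected the transfer to be costly.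

And the balance between the two sides? The forecaster reasoned that the bond count would be identical, and that substituent effects on the two carbonyls would settle the energy. The cyclopropyl group should stabilize its aldehyde by conjugation. The two ring oxygens should destabilize the carbonyl formed at C4. The forecaster concluded that the step would be mildly uphill.

Now for numbers: here the level is ωB97M-V/def2-TZVP//B3LYP-D3(BJ)/def2-SVP in the gas phase, energies are told in electronic energy and a barrier is measured from the separated molecules, save where something else is named. How high is the pass? The calculation gives a barrier of 31.8 kcal/mol above the separated molecules, in electronic energy at ωB97M-V/def2-TZVP//B3LYP-D3(BJ)/def2-SVP in the gas phase. The blind forecast of 36.0 kcal/mol for the barrier in electronic energy above the separated molecules at ωB97M-V/def2-TZVP//B3LYP-D3(BJ)/def2-SVP in the gas phase proved 4.2 kcal/mol too high.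

Where do the other kinds of energy take you? Zero-point energy brings a barrier of 28.8 kcal/mol above the separated molecules, in electronic energy with zero-point energy at ωB97M-V/def2-TZVP//B3LYP-D3(BJ)/def2-SVP in the gas phase. Next you reach a barrier of 28.1 kcal/mol above the separated molecules, in enthalpy at ωB97M-V/def2-TZVP//B3LYP-D3(BJ)/def2-SVP in the gas phase. The harmonic treatment then yields a barrier of 41.5 kcal/mol above the separated molecules, in free energy (harmonic, 1 atm) at ωB97M-V/def2-TZVP//B3LYP-D3(BJ)/def2-SVP in the gas phase. Handling the low modes separately yields a barrier of 42.3 kcal/mol above the separated molecules, in free energy (low modes after Grimme, 1 atm) at ωB97M-V/def2-TZVP//B3LYP-D3(BJ)/def2-SVP in the gas phase.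

What is a standard state? It is the reference concentration assigned to every species before its free energy is counted, and for dissolved molecules that reference is a fixed molarity. Changing it gives a barrier of 39.6 kcal/mol above the separated molecules, in free energy (harmonic, 1 M) at ωB97M-V/def2-TZVP//B3LYP-D3(BJ)/def2-SVP in the gas phase. With the low modes handled separately, you get a barrier of 40.4 kcal/mol above the separated molecules, in free energy (low modes after Grimme, 1 M) at ωB97M-V/def2-TZVP//B3LYP-D3(BJ)/def2-SVP in the gas phase.

Now keep the structures and change the method. Level after level on the same structures (the saddle point and the minima on both sides, from B3LYP-D3(BJ)/def2-SVP), the barrier in electronic energy above the separated molecules in the gas phase reads 23.1 kcal/mol at B3LYP-D3(BJ)/def2-SVP, 26.6 kcal/mol at B3LYP-D3(BJ)/6-31G(d), 28.1 kcal/mol at B3LYP-D3(BJ)/def2-TZVP and 31.8 kcal/mol at ωB97M-V/def2-TZVP. Set against the level of the geometry, in electronic energy in the gas phase, the change from B3LYP-D3(BJ)/def2-SVP to B3LYP-D3(BJ)/6-31G(d)//B3LYP-D3(BJ)/def2-SVP raises the barrier, counted from the separated molecules, by 3.5 kcal/mol. In electronic energy in the gas phase, the change from B3LYP-D3(BJ)/def2-SVP to B3LYP-D3(BJ)/def2-TZVP//B3LYP-D3(BJ)/def2-SVP raises the barrier, counted from the separated molecules, by 5.0 kcal/mol.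

What about a surrounding continuum? Take acetonitrile first. At B3LYP-D3(BJ)/def2-SVP, in electronic energy, a conductor-like polarizable continuum model of acetonitrile in place of the gas phase raises the barrier, counted from the separated molecules, by 1.5 kcal/mol. At B3LYP-D3(BJ)/def2-SVP, in electronic energy, the SMD (solvation model based on density) continuum model of acetonitrile in place of the gas phase moves the barrier, counted from the separated molecules, by 1.0 kcal/mol: the two values count as about the same. Then take toluene. At B3LYP-D3(BJ)/def2-SVP, in electronic energy, a conductor-like polarizable continuum model of toluene in place of the gas phase moves the barrier, counted from the separated molecules, by 0.9 kcal/mol: the two values count as about the same. At B3LYP-D3(BJ)/def2-SVP, in electronic energy, the SMD (solvation model based on density) continuum model of toluene in place of the gas phase moves the barrier, counted from the separated molecules, by 1.0 kcal/mol: the two values count as about the same.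

Where does the step lead? The path shows a 7.0 kcal/mol reaction energy between the minima at the two ends of the path, in electronic energy at ωB97M-V/def2-TZVP//B3LYP-D3(BJ)/def2-SVP in the gas phase. It also shows an 8.3 kcal/mol reaction energy between the minima at the two ends of the path, in electronic energy at B3LYP-D3(BJ)/def2-SVP in the gas phase. The two sides show an 8.3 kcal/mol reaction energy between the separate, relaxed molecules of the two sides, in electronic energy at ωB97M-V/def2-TZVP//B3LYP-D3(BJ)/def2-SVP in the gas phase. The blind forecast of 3.0 kcal/mol for the reaction energy in electronic energy between the separate, relaxed molecules of the two sides at ωB97M-V/def2-TZVP//B3LYP-D3(BJ)/def2-SVP in the gas phase proved 5.3 kcal/mol too low.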